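The bonds to be broken and the bonds to be made are read from the atom labels of `N#C[C:11]1=[C:3](C#N)[C@H:10]2[CH2:7][CH2:1][C@@H:8]1[CH:2]=[C:5]2c1cccc(Cl)c1>>N#C[c:11]1[c:3](C#N)[cH:10][c:5](-c2cccc(Cl)c2)[cH:2][cH:8]1.[CH2:7]=[CH2:1]`. As drawn, from left to right, this step is a retro-Diels-Alder loss of an alkene from a bicyclooctadiene to an arene. C10-C7 and C8-C1 break, and no bond forms between atoms that stand apart in the reactant. The reactant is a bicyclic diene whose two bridgehead carbons, C10 and C8, each bear one hydrogen and are linked by three two-carbon bridges: C3 and C11, C5 and C2, C7 and C1. C7 and C1 are methylene carbons joined by a single bond. This pair leaves as ethene, `[CH2:7]=[CH2:1]`, and C1-C7 rises to a double bond. C3 and C11 each carry a cyano group and are drawn doubly bonded to each other. C5 and C2 are also drawn doubly bonded; C5 carries a chlorophenyl group, with the chlorine meta to the bond to C5, and C2 carries one hydrogen. The six carbons C10, C3, C11, C8, C2 and C5 make up the benzene ring of the other product, `N#C[c:11]1[cH:8][cH:2][c:5](-c2cccc(Cl)c2)[cH:10][c:3]1C#N`. In that ring, C10-C3, C10-C5, C11-C8 and C8-C2, each a single bond in the reactant, gain double-bond character. The chlorophenyl group stands para to the cyano group on C11 and meta to the one on C3. Within the bridges, C10 is bonded to C3 and C5, the carbons bearing a cyano group and the chlorophenyl group; C8 is bonded to C11, bearing a cyano group, and to C2, bearing hydrogen. Every structure stays as optimised in the gas phase; a solvent model changes the energy alone; every barrier is taken from the reactant at its lowest located minimum; barriers are told in electronic energy, at B3LYP-D3(BJ)/def2-SVP. This step's barrier is 30.9 kcal/mol in the gas phase and 29.9 kcal/mol in a conductor-like polarizable continuum model of acetonitrile, a shift of -1.0 kcal/mol with the change of medium. With 158 steps of this class counted, the shift of the barrier has -0.7 kcal/mol as its median and -1.2 kcal/mol to -0.1 kcal/mol as the span of eight in ten; this step is one of the counted; it lies within that span. When a further step of the class is taken up, the class's rule gives that step's barrier in the conductor-like model of acetonitrile as the one in the gas phase less 0.7 kcal/mol; the margin that goes with the estimate is 0.6 kcal/mol (so far does the span reach from its median); the margin is on the shift alone, not on how true the continuum model is; the margin of this class is larger than half of its median shift (0.6 kcal/mol against 0.7 kcal/mol): in eight of ten counted steps the barrier shifts the same way, by -1.2 kcal/mol at one end and -0.1 kcal/mol at the other. Carried out on this step, the rule gives 30.9 kcal/mol less 0.7 kcal/mol, that is 30.2 kcal/mol; the barrier computed in the conductor-like model of acetonitrile is 29.9 kcal/mol; the two lie 0.3 kcal/mol apart, inside the margin; the barrier in the gas phase, left as it is, lies 1.0 kcal/mol from the value computed in the conductor-like model of acetonitrile.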